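I begin with what is drawn: `N1(c2ncc(NC(c3oc(nn3)Nc3cc(F)c(cc3)F)=O)cc2)CCC2(C[CH:7]C2)CC1.O=C([CH:2]=[CH2:8])OC>>C([CH:2][CH2:8][CH:7]1CC2(C1)CCN(CC2)c1ncc(cc1)NC(c1oc(nn1)Nc1cc(c(F)cc1)F)=O)(=O)OC`. The substrate has a four-membered ring joined through a spiro carbon to a piperidine ring. C7 is the radical carbon of that four-membered ring, and two methylene groups flank it. On the methyl acrylate, C2 bears the ester group and C8 is the methylene end of the alkene. So C7-C8 forms. C8-C2 falls to a single bond. In the product, C2 carries the radical beside the ester group.

The drawing shows an addition of a carbon radical to an alkene that bears an acceptor group.

What would one expect from these structures? The forecaster reasoned that a nucleophilic alkyl radical would attack an electron-poor acrylate, with polar effects in favour. It expected a low intrinsic barrier. The forecaster argued that the bound partners would lose some dispersion stabilisation at the saddle point. That loss should raise the apparent barrier. The forecaster judged the step clearly exothermic. It concluded that the transition state should be early, with a long forming bond.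

Now I look at the transition state. The computed structure has a C7-C8 length of 2.32 Å in the transition state. The guess of 2.32 Å for C7-C8 proved right to the printed digit. The new bond in the product shows C7-C8 of length 1.54 Å at the product end of the path.

I turn to the alkene bond and set three pictures side by side: a C8-C2 distance of 1.32 Å at the reactant end, a C8-C2 distance of 1.35 Å in the transition state and a C8-C2 distance of 1.48 Å at the path's end.

Now the height of the step. Values are gas-phase electronic energy, measured from the partners' complex. The neural network potential OrbMol v2 provided structures and energies. I commit to the computed value, a barrier of 4.0 kcal/mol. The blind forecast of 6.5 kcal/mol for the barrier proved 2.5 kcal/mol too high. The barrier counts from a single conformer and arrangement of the partners, and a lower one is not ruled out.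

Where does the step finish? The calculation puts it at a -29.2 kcal/mol reaction energy between the minima at either end. The potential was built to copy ωB97M-V in def2-TZVPD.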